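What could the forecaster see? Only the drawn structures, the list of bonds that change, and the method to be used. No energy, no length, no bond order. I start from the same place.

The reactant is `Clc1cccc([C@@H:3]([C:2]#[CH:6])[O:7][CH:5]=[CH2:4])c1`. C3 carries three things: the chlorophenyl ring, the alkyne carbon C2, and the ether oxygen O7. O7 goes on to the vinyl group, C5 and then the methylene end C4. The alkyne ends at C6, which bears only a hydrogen. The product is `Clc1cccc([CH:3]=[C:2]=[CH:6][CH2:4][CH:5]=[O:7])c1`. I compare the two drawings. C4-C6 forms. O7-C3 breaks. C5-O7 rises to a double bond, and that is the aldehyde. C3-C2 rises to a double bond. C4-C5 drops to a single bond. The triple bond C2-C6 is drawn double in the product, so C3, C2 and C6 end as an allene. The reacting atoms C2, C3, O7, C5, C4 and C6 close a ring of six atoms at the transition state.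

Now the forecast, step by step. The forecaster pictured a single pass through one cyclic transition state, with no intermediate expected. The forecaster reasoned that the aryl group on C3 should stabilise whatever positive or radical character develops there. It reasoned that the breaking carbon-oxygen bond should therefore be stretched further than the forming carbon-carbon bond is drawn in, and that the barrier should be lowered by the same effect. The forecaster thought that C4 could approach C6 without much hindrance. The forecaster argued that turning an alkyne into an allene should cost something, which would keep the barrier from being very low. The forecaster expected the new carbonyl bond to make the step release energy, and it reasoned that this would pull the transition state toward the middle of the path.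

Now I turn to the calculation. Geometry comes before energy. I take the forming bond. The optimised saddle point has C4-C6 measuring 2.43 Å at the transition state. On that distance, the forecast of 2.25 Å for C4-C6 was 0.18 Å too short. For scale, the finished bond appears as C4-C6 measuring 1.51 Å at the product end of the path.

Next, the breaking bond. It starts with O7-C3 measuring 1.43 Å at the reactant end of the path. The saddle point shows O7-C3 measuring 1.89 Å at the transition state. The forecast of 2.00 Å for O7-C3 was 0.11 Å too long, which counts as a hit.

How far has each bond come? I need a convention here: the bond orders are of Wiberg's kind, in the IAO basis and the charges are IAO charges, at B3LYP-D3(BJ)/def2-SVP. In that count, C4-C6 has made 23% of its change in bond order at the transition state, and O7-C3 has made 52% of its change in bond order. As for the two side by side, O7-C3 is further along than C4-C6 at the transition state. I also note that the two forming and breaking bonds have made 38% of their change in bond order on average at the transition state. Where the saddle point lies along the path: the blind forecast that the transition state would be central does not hold: the transition state is early.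

Only the energy is left. The convention once: the level is ωB97M-V/def2-TZVP//B3LYP-D3(BJ)/def2-SVP in the gas phase and the energies are given in electronic energy, unless something else is named; a barrier is counted from the minimum at the reactant end of the path. The end points are linked by a -25.6 kcal/mol reaction energy in electronic energy between the minima at the two ends of the path at ωB97M-V/def2-TZVP//B3LYP-D3(BJ)/def2-SVP in the gas phase. The climb comes out as a 29.5 kcal/mol barrier in electronic energy above the minimum at the reactant end of the path at ωB97M-V/def2-TZVP//B3LYP-D3(BJ)/def2-SVP in the gas phase. Against this number, the blind forecast of 27.0 kcal/mol for the barrier in electronic energy above the minimum at the reactant end of the path at ωB97M-V/def2-TZVP//B3LYP-D3(BJ)/def2-SVP in the gas phase was 2.5 kcal/mol too low.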